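Which bonds change when this pyridine meets the peracid, and what does the step come to in numbers?

Let us start from the drawing: `Fc1cc(F)cc(-c2cc[n:1]cc2)c1.C[C:5](=[O:2])[O:8][OH:6]>>Fc1cc(F)cc(-c2cc[n+:1]([O-:6])cc2)c1.C[C:5]([OH:2])=[O:8]`. The step drawn here, read from left to right, is an oxidation of a pyridine at nitrogen to its N-oxide by a peracid.

On the left, the reacting nitrogen N1 is the ring nitrogen of a pyridine, a six-membered ring. N1 bears no hydrogen and no formal charge. The ring carbon opposite N1 carries a phenyl ring, and that phenyl ring has two fluorine atoms, each meta to the single bond that joins the two rings. The partner on the left is peracetic acid. Its methyl group stands on C5, which has a double bond to O2 and a single bond to O8. O8 is joined to O6 by the peroxide bond, and O6 carries H6.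

On the right stand two molecules again. One is the N-oxide, with O6 on N1, a formal plus charge on N1 and a formal minus charge on O6. The other is acetic acid, with the former H6 on O2.

Two bonds are new on the product side: N1-O6 and H6-O2. Two bonds are gone: O6-H6 and O6-O8. At C5, the drawing changes as well: C5-O2 drops to a single bond, and O8-C5 rises to a double bond. Each side of the arrow is neutral overall.

The class is one in which two molecules become two others; geometries, harmonic frequencies and energies are all computed at B3LYP-D3(BJ)/def2-SVP in the gas phase; the two reaction energies told here are taken between the separate, relaxed molecules of the two sides, as the product side's energy less the reactant side's. This step's reaction energy: -26.3 kcal/mol in electronic energy, -25.7 kcal/mol with zero-point energy; the correction is +0.6 kcal/mol. The correction is a change in zero-point energy, the energy that every vibration keeps even at absolute zero: the product side's less the reactant side's. Class aside, over 2,071 computed steps in which two molecules become two others, none larger than 23 non-hydrogen atoms, around a median of +1.2 kcal/mol, four in five of the corrections lie from -0.2 kcal/mol to +1.8 kcal/mol; for a step whose class is not counted, that gives: electronic reaction energy plus 1.2 kcal/mol, margin 1.4 kcal/mol. A step run backwards has the opposite correction, though, so that estimate holds only for steps like those counted. Set apart as this class, 58 counted steps show a median correction of +0.6 kcal/mol, with +0.5 kcal/mol to +0.7 kcal/mol for four in five; the step told here stands inside that range. The finer rule puts the reaction energy with zero-point energy of a further step of the class at its electronic reaction energy plus 0.6 kcal/mol, margin 0.1 kcal/mol, that range's farthest reach from its median; a margin here is on the correction alone, not on the reaction energy's own accuracy. For this step the coarser estimate is -25.1 kcal/mol, the computed value -25.7 kcal/mol: 0.6 kcal/mol away, inside the coarser rule's margin of 1.4 kcal/mol. With the class's median, -26.3 kcal/mol plus 0.6 kcal/mol, the estimate for this step, -25.7 kcal/mol, meets the computed value to the tenth; on this step the class's rule is the closer of the two.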